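Which bonds change in the step `CC(C)[C:5]1=[CH:8][C:7](=O)[C@@H:6]1C#N>>CC(C)/[C:5]([CH:8]=[C:7]=O)=[CH:6]\C#N`, and which groups sit at its reacting atoms? C5 carries the isopropyl group, C6 carries the cyano group and one hydrogen, C8 carries one hydrogen, and C7 carries the carbonyl oxygen. As drawn, from left to right, this step is an electrocyclic ring opening of a cyclobutenone to a vinylketene. The reactant is a ketone with a four-membered ring, and that ring holds one carbon-carbon double bond. Its ring atoms run C5, C8, C7, C6 and back to C5, and C6 is its one stereocentre as drawn. The product is an open chain with a ketene end, made up of C7 and C8, and a cyano-bearing alkene end, made up of C5 and C6. The bond C7-C6 breaks, and no two atoms that stood apart in the reactant become bonded. C7-C8 rises to a double bond, which gives C7 a double bond on each side. C5-C6 rises to a double bond. C8-C5 drops to a single bond. As drawn, the cyano group on C6 and the isopropyl group on C5 stand on the same side of the new double bond.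

One set of geometries, optimised at B3LYP-D3(BJ)/def2-SVP, serves both levels; electronic energies in the gas phase are used throughout; each reaction energy is taken between the minima at the two ends of the path. The reaction energy of this step is -5.4 kcal/mol at B3LYP-D3(BJ)/def2-SVP, -7.3 kcal/mol at B3LYP-D3(BJ)/def2-TZVP; that is a shift of -1.9 kcal/mol. Among the 127 steps counted for this class, shifts run from -2.2 kcal/mol to -1.0 kcal/mol in eight cases of ten, with a median of -1.7 kcal/mol; this step is among those counted and lies inside that span. As to a further step of the class, take 1.7 kcal/mol off its reaction energy at B3LYP-D3(BJ)/def2-SVP to estimate the one at B3LYP-D3(BJ)/def2-TZVP, give or take 0.7 kcal/mol, as far as that span reaches from the median; it is the shift's spread that the margin measures: how near either level comes to the true value is another matter. On this step: -5.4 kcal/mol less 1.7 kcal/mol gives -7.1 kcal/mol, where B3LYP-D3(BJ)/def2-TZVP gives -7.3 kcal/mol, a gap of 0.2 kcal/mol, inside the margin.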